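Which bonds have to be made and broken to get from the left side to the right side of `CC(=O)O[C:1](=[CH2:5])[N-:7][N+:8]#[C:2]c1ccccc1>>CC(=O)O[C:1]1=[N:7][N:8]=[C:2](c2ccccc2)[CH2:5]1`, and between which labelled atoms do they lie?

The step drawn here, read from left to right, is a 1,5-electrocyclisation of an N-vinyl nitrile imine.

One bond has to be made, and that is C2-C5, the new bond that closes the ring. The drawing marks no bond as broken outright: what disappears on the product side is multiple-bond character, with each pair of atoms still connected.

Let us take the left side slowly, atom by atom. It is an open chain. C5 is a methylene carbon with two hydrogens, and a double bond joins it to C1. C1 carries an acetoxy group through the ester oxygen, and its third partner is N7. N7 bears a formal negative charge and is bonded to N8. N8 bears a formal positive charge, and a triple bond joins it to C2. C2 carries a phenyl ring. Leaving the acetoxy group and the phenyl ring aside, C5 and C2 are the two ends of the chain.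

The right side is a neutral five-membered ring made of three carbons and two adjacent nitrogens, and both formal charges are gone. C1-C5 drops to a single bond. N7-C1 rises to a double bond. C2-N8 drops to a double bond. In the drawn ring, C5 is the one ring atom with only single bonds, and it stands between C1 and C2.

Each reaction energy is taken between the reactant and the product, each at its lowest located minimum; the geometries come from B3LYP-D3(BJ)/def2-SVP and stay the same at both levels; the energies are electronic, in the gas phase. The reaction energy of this step is -38.6 kcal/mol at B3LYP/def2-SVP, -38.4 kcal/mol at B3LYP-D3(BJ)/def2-SVP: a shift of +0.2 kcal/mol. Within the class, over 133 counted steps, the same change of level shifts the reaction energy by -1.5 kcal/mol in the median, by -2.1 kcal/mol to -0.7 kcal/mol in eight of ten; among those counted, this step lies over that span. For a further step of this class, take 1.5 kcal/mol off its reaction energy at B3LYP/def2-SVP to estimate the one at B3LYP-D3(BJ)/def2-SVP, allowing 0.8 kcal/mol, as far as that span reaches from the median; the margin is on the shift between the two levels alone, not on how accurate either level is. For this step the rule yields -38.6 kcal/mol less 1.5 kcal/mol, that is -40.1 kcal/mol, against -38.4 kcal/mol at B3LYP-D3(BJ)/def2-SVP; the difference, 1.7 kcal/mol, is outside the margin. On the same geometries the more reliable ωB97M-V/def2-TZVP gives this step a reaction energy of -49.7 kcal/mol.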